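Study notes on a ring that loses sulfur dioxide, for later use. Both paths start from one molecule, `O=C(C(F)(F)F)[C:1]1=[CH:4][C@H:5](c2ccccc2)[S:8](=O)(=O)[CH2:9]1`. Reading it off: a five-membered ring of C1, C4, C5, S8 and C9. S8 is the sulfone sulfur with its two oxygens, bonded to C5 and C9. C5 is a stereocentre carrying the phenyl group and one hydrogen. C9 is a ring methylene. C1 and C4 share the ring double bond, and C1 carries the trifluoroacetyl group.

Both paths break the same two bonds, C5-S8 and C9-S8, and S8 leaves with its oxygens as `O=S=O`. What remains is an open chain. C5-C4 rises to a double bond, C1-C9 rises to a double bond, and C4-C1 drops to a single bond. C9 ends up as a methylene end.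

The fork lies in the name of the new alkene between C4 and C5. The E-alkene path is `O=C(C(F)(F)F)[C:1]1=[CH:4][C@H:5](c2ccccc2)[S:8](=O)(=O)[CH2:9]1>>O=C(C(F)(F)F)[C:1](/[CH:4]=[CH:5]/c1ccccc1)=[CH2:9].O=[S:8]=O`, with the phenyl group and C1 on opposite sides of that double bond. The Z-alkene path is `O=C(C(F)(F)F)[C:1]1=[CH:4][C@H:5](c2ccccc2)[S:8](=O)(=O)[CH2:9]1>>O=C(C(F)(F)F)[C:1](/[CH:4]=[CH:5]\c1ccccc1)=[CH2:9].O=[S:8]=O`, with the two on one side.

Questions to keep open: on each path, which breaking bond has come further at the transition state? How high is each barrier? What differs between the two transition states?

A note for tracking the bonds: the bond orders are of Wiberg's kind, in the IAO basis, at B3LYP-D3(BJ)/def2-SVP.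

Take the E-alkene path. Which of its two breaking bonds has come further? C5-S8 is further along than C9-S8 at the E-alkene transition state. In numbers, C5-S8 stands at 69% of its change in bond order at the E-alkene transition state, and C9-S8 stands at 37% of its change in bond order. Averaging the pair, on average the two breaking bonds stand at 53% of their change in bond order.

Now the Z-alkene path, with the same question. Here, at the Z-alkene transition state, C9-S8 is less advanced than C5-S8. In numbers, C5-S8 stands at 71% of its change in bond order at the Z-alkene transition state, and C9-S8 stands at 46% of its change in bond order. For the pair, on average the two breaking bonds stand at 58% of their change in bond order.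

Energies next: what follows is electronic energy at ωB97M-V/def2-TZVP on geometries from B3LYP-D3(BJ)/def2-SVP in the gas phase wherever nothing else is named, with each barrier counted from the reactant at its lowest located minimum. Setting the two barriers side by side, from the Z-alkene path to the E-alkene path the barrier in electronic energy above the reactant at its lowest located minimum at ωB97M-V/def2-TZVP//B3LYP-D3(BJ)/def2-SVP in the gas phase goes down by 5.2 kcal/mol, from 35.4 kcal/mol to 30.2 kcal/mol. In the calculation, the E-alkene path is favoured over the Z-alkene path, of the paths computed.

Now the transition states, one question at a time. Where do they stand along their paths? In the calculation, the transition state is central in both paths. How do the two compare on C5-S8? Here the share of its change in bond order that C5-S8 has made at the Z-alkene transition state, 71%, and that at the E-alkene transition state, 69%, are about the same. And on C9-S8? Here the share of its change in bond order that C9-S8 has made at the E-alkene transition state, 37%, is smaller than that at the Z-alkene transition state, 46%. How evenly do the two bonds break on each path? The calculation has the synchronicity at the E-alkene transition state, 0.70, is smaller than that at the Z-alkene transition state, 0.79.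

The two products differ in the alkene geometry alone, and the next thing to look at is the energy of each path's end: the reaction energy in electronic energy between the separate, relaxed molecules of the two sides at ωB97M-V/def2-TZVP//B3LYP-D3(BJ)/def2-SVP in the gas phase on the E-alkene path, 17.1 kcal/mol, is lower than that on the Z-alkene path, 19.0 kcal/mol. One comparison remains, the barriers at the level of the geometries: the barrier in electronic energy above the reactant at its lowest located minimum at B3LYP-D3(BJ)/def2-SVP in the gas phase on the E-alkene path, 15.7 kcal/mol, is lower than that on the Z-alkene path, 19.9 kcal/mol.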